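`[CH2:3]=[S+:6][O-:5].FC(F)(F)[C:9]#[CH:7]`

Two new bonds have to be made here, C3-C9 and O5-C7. In `[CH2:3]=[S+:6][O-:5]` the methylene carbon C3 is doubly bonded to S6, which also carries O5, and the drawn formal charges sit on S6 and O5. C3-S6 drops to a single bond. The alkyne contributes C9 and C7, and C9-C7 goes from the triple bond as drawn to the double bond of the product. The atoms C3, S6, O5, C7 and C9 then make up a five-membered ring, and for the trifluoromethyl member the whole step reads `[CH2:3]=[S+:6][O-:5].FC(F)(F)[C:9]#[CH:7]>>FC(F)(F)[C:9]1=[CH:7][O:5][S:6][CH2:3]1`. Two reactions of this kind are set side by side here, and they differ in one group. In the trifluoromethyl member the alkyne is `[CH:7]#[C:9]C(F)(F)F`; in the 4-nitrophenyl member it is `[CH:7]#[C:9]c1ccc([N+](=O)[O-])cc1`. The group sits directly on C9, an atom that takes on a new bond in the step, while C7, at the other end of the alkyne, bears a hydrogen in both members. How high is the barrier in each member? Which reacting atoms carry a different charge at the transition state? Where does each step end? Energies are given in electronic energy at ωB97M-V/def2-TZVP//B3LYP-D3(BJ)/def2-SVP in the gas phase, unless something else is named, and a barrier is counted from the separated molecules. With the group exchanged, from the trifluoromethyl member to the 4-nitrophenyl member the barrier in electronic energy above the separated molecules at ωB97M-V/def2-TZVP//B3LYP-D3(BJ)/def2-SVP in the gas phase goes up by 5.3 kcal/mol, from 17.8 kcal/mol to 23.1 kcal/mol. The look at the two transition states starts at the atom that bears the group, the carbon end of the new bond C3-C9. By bond order is meant the Wiberg bond order in the IAO basis, by charge the IAO charge, at B3LYP-D3(BJ)/def2-SVP. On that carbon, the charge on C9 at the transition state of the trifluoromethyl member, -0.14 e, is more negative than that at the transition state of the 4-nitrophenyl member, -0.08 e. The next bond to ask about is O5-C7, whose carbon is joined to C9 and whose oxygen comes from `[CH2:3]=[S+:6][O-:5]`. At its oxygen, the charge on O5 at the transition state of the trifluoromethyl member, -0.68 e, is more negative than that at the transition state of the 4-nitrophenyl member, -0.65 e. How far have the two forming bonds come, how evenly, and what charge sits on C3 and on C7? Across these measures, the two members are about the same in the mean share of their change in bond order that the two forming bonds have made, the charge on C3, the charge on C7 and the synchronicity, all at the transition state. As for the place of the saddle point on the path, the transition state is early in both members. The step closes with the five-membered ring in both members. For the two rings, the reaction energy in electronic energy between the separate, relaxed molecules of the two sides at ωB97M-V/def2-TZVP//B3LYP-D3(BJ)/def2-SVP in the gas phase for the trifluoromethyl member, -60.1 kcal/mol, is lower than that for the 4-nitrophenyl member, -52.2 kcal/mol. For the method that optimised the structures, the barrier in electronic energy above the separated molecules at B3LYP-D3(BJ)/def2-SVP in the gas phase for the trifluoromethyl member, 7.9 kcal/mol, is lower than that for the 4-nitrophenyl member, 12.4 kcal/mol.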